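What can be read off the drawing, before any energy is named? The reaction as drawn for the methyl member is `C[C:1]([CH:8]=[CH2:2])=[CH2:4].N#C[C:5]#[CH:6]>>C[C:1]1=[CH:8][CH2:2][C:5](C#N)=[CH:6][CH2:4]1`. The diene carries its group on C1, and the alkyne `[CH:6]#[C:5]C#N` carries a cyano group on C5. Two bonds must form, C2-C5 and C4-C6, and a six-membered ring closes. The second member is the same reaction with one change: its diene is `[CH2:2]=[CH:8][C:1](=[CH2:4])Sc1ccccc1`, with a phenylthio group on C1 in place of the methyl group. Where does that put the change? C1 is an end of neither new bond. It is bonded directly to C4, and C2 is joined to it through C8.

What should such a swap do to the barrier? The forecaster reasoned that the cyano group would make the alkyne an electron-poor partner. It expected the barrier to be governed mainly by how electron-rich the diene would be. It thought a methyl group would donate weakly, and it argued that the sulfur lone pairs would donate more strongly into the diene. It also expected the phenyl ring to compete for those lone pairs, which would blunt the donation somewhat. The forecaster concluded that the phenylthio diene would react with the lower barrier, and it put a figure on the margin.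

Unless something else is named, barriers are counted from the separated molecules and given in electronic energy, in the gas phase, at ωB97M-V/def2-TZVP//B3LYP-D3(BJ)/def2-SVP. The blind forecast that the phenylthio member would have the lower barrier holds: the barrier in electronic energy above the separated molecules at ωB97M-V/def2-TZVP//B3LYP-D3(BJ)/def2-SVP in the gas phase for the methyl member, 19.9 kcal/mol, is higher than that for the phenylthio member, 18.0 kcal/mol. As to the size of the gap, the blind forecast of 1.5 kcal/mol for the gap by which the phenylthio member would lie below the other, both barriers taken in electronic energy above the separated molecules at ωB97M-V/def2-TZVP//B3LYP-D3(BJ)/def2-SVP in the gas phase, came out 0.4 kcal/mol too small, which counts as a hit. What is that gap, stated plainly? The barrier in electronic energy above the separated molecules at ωB97M-V/def2-TZVP//B3LYP-D3(BJ)/def2-SVP in the gas phase of the phenylthio member lies 1.9 kcal/mol below that of the methyl member.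

What has to be known next is how each transition state is built. The bond orders are of Wiberg's kind, in the IAO basis and the charges are IAO charges, at B3LYP-D3(BJ)/def2-SVP. The group stands on C1, and C1 is bonded to C4. The bond to ask about next is C4-C6. In the calculation, C4-C6 at the transition state of the methyl member, 2.10 Å, is longer than that bond at the transition state of the phenylthio member, 2.05 Å. And at the other end of the diene, what of C2-C5? C2-C5 at the transition state of the methyl member, 2.56 Å, is shorter than that bond at the transition state of the phenylthio member, 2.67 Å. Within each member, which bond has come further? C4-C6 is further along than C2-C5 at the transition state of the methyl member, and at the transition state of the phenylthio member, C4-C6 is further along than C2-C5. Where on the path do the two structures stand? The transition state is early in both members. Has the charge on the reacting carbons moved with the group? The two members are about the same in the charge on C2, the charge on C4, the charge on C5 and the charge on C6, all at the transition state.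

Where does the step end? For the computed end points, the reaction energy in electronic energy between the separate, relaxed molecules of the two sides at ωB97M-V/def2-TZVP//B3LYP-D3(BJ)/def2-SVP in the gas phase for the phenylthio member, -70.0 kcal/mol, is lower than that for the methyl member, -68.9 kcal/mol. What does the geometry's own level say about the two barriers? The barrier in electronic energy above the separated molecules at B3LYP-D3(BJ)/def2-SVP in the gas phase for the methyl member, 13.3 kcal/mol, is higher than that for the phenylthio member, 10.3 kcal/mol. Does the barrier go along with the C2-C5 distance at the transition state?

In this pair the lower barrier in electronic energy above the separated molecules at ωB97M-V/def2-TZVP//B3LYP-D3(BJ)/def2-SVP in the gas phase goes with the longer C2-C5 distance at the transition state.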